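`C[Si:6](C)(C)[N:8]1CC[C@@H](C(=O)C(F)(F)F)[C:5]1=[O:4]`

Take a look at the drawing before anything else. What sits on N8? A trimethylsilyl group, held through Si6, and N8 itself is a member of a five-membered ring. Its neighbour in that ring is C5, which carries O4 as a carbonyl oxygen. The ring carbon on the other side of C5 bears a trifluoroacetyl group. Here is the step as drawn: `C[Si:6](C)(C)[N:8]1CC[C@@H](C(=O)C(F)(F)F)[C:5]1=[O:4]>>C[Si:6](C)(C)[O:4][C:5]1=[N:8]CC[C@H]1C(=O)C(F)(F)F`.

What do you see when you set the two sides against each other? Keep your eye on silicon: it stands on N8 on the left and on O4 on the right. Si6-O4 forms and Si6-N8 breaks. N8-C5 rises to a double bond, and C5-O4 drops to a single bond. The trifluoroacetyl group stays on its ring carbon on both sides.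

As drawn, from left to right, this step is a 1,3-shift of a silyl group from nitrogen to oxygen.

Where does the saddle point of this step come from? It was optimised at B3LYP-D3(BJ)/def2-SVP in gas phase, and so were the minima on both sides. Every other level you meet today is a single point on those geometries. Two questions now stand open. How high is the barrier at each level? And how far does the number differ from one level to the next?

For all that comes now, the level is B3LYP-D3(BJ)/def2-SVP in the gas phase and the energies are given in electronic energy, unless something else is named; a barrier is counted from the reactant at its lowest located minimum.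

Start with the shifts. Take B3LYP/6-31G(d) to begin with: in electronic energy in the gas phase, the change from B3LYP-D3(BJ)/def2-SVP to B3LYP/6-31G(d)//B3LYP-D3(BJ)/def2-SVP lowers the barrier, counted from the reactant at its lowest located minimum, by 2.6 kcal/mol. Now turn to PBE0-D3(BJ)/def2-SVP: in electronic energy in the gas phase, the change from B3LYP-D3(BJ)/def2-SVP to PBE0-D3(BJ)/def2-SVP//B3LYP-D3(BJ)/def2-SVP lowers the barrier, counted from the reactant at its lowest located minimum, by 1.4 kcal/mol.

And the barriers themselves? Take them in the same order, with the level of the geometries at the head. The step faces a barrier of 29.2 kcal/mol in electronic energy above the reactant at its lowest located minimum at B3LYP-D3(BJ)/def2-SVP in the gas phase. Next comes a barrier of 26.6 kcal/mol in electronic energy above the reactant at its lowest located minimum at B3LYP/6-31G(d)//B3LYP-D3(BJ)/def2-SVP in the gas phase. Then you have a barrier of 27.8 kcal/mol in electronic energy above the reactant at its lowest located minimum at PBE0-D3(BJ)/def2-SVP//B3LYP-D3(BJ)/def2-SVP in the gas phase.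

What separates the two ends of the step? Again, you begin with the level of the geometries. The step comes with a reaction energy of 6.3 kcal/mol in electronic energy between the separate, relaxed molecules of the two sides at B3LYP-D3(BJ)/def2-SVP in the gas phase. Beside it stands a reaction energy of 3.4 kcal/mol in electronic energy between the separate, relaxed molecules of the two sides at B3LYP/6-31G(d)//B3LYP-D3(BJ)/def2-SVP in the gas phase. The list closes with a reaction energy of 7.5 kcal/mol in electronic energy between the separate, relaxed molecules of the two sides at PBE0-D3(BJ)/def2-SVP//B3LYP-D3(BJ)/def2-SVP in the gas phase.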